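`CC(C)(C)[C@@H:3]1[C:8](C)=[CH:1][S:7]1>>CC(C)(C)/[CH:3]=[C:8](\C)[CH:1]=[S:7]`

`CC(C)O[C@@H:3]1[C:8](C)=[CH:1][S:7]1>>CC(C)O/[CH:3]=[C:8](\C)[CH:1]=[S:7]`

Read from left to right, both reactions drawn here are of one class: each is a four-electron ring opening of a 2H-thiete.

The single change between the two structures is the group on C3: a tert-butyl group, joined through its central carbon, in the tert-butyl member, and an isopropoxy group, joined through its oxygen, in the isopropoxy member. Each reactant is a four-membered ring of three carbon atoms and one sulfur atom. In that ring S7 is joined to C1 and C3, C1-C8 is the double bond, and C8 carries a methyl group. C1 and C3 each carry one hydrogen. In both members S7-C3 breaks, and the ring opens; S7-C1 rises to a double bond, C8-C3 rises to a double bond, and C1-C8 drops to a single bond. The changed group thus sits directly on a reacting atom, at one end of the breaking bond. Each product is an open-chain thioaldehyde: S7 is double-bonded to C1, and C3 bears the group and is double-bonded to C8.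

The level B3LYP-D3(BJ)/def2-SVP and the gas phase apply to every barrier here; both kinds of energy are computed on one set of geometries, optimised at B3LYP-D3(BJ)/def2-SVP, with the harmonic frequencies from there; gaps of 1.0 kcal/mol or less are left uncalled; both members' barriers are counted from the reactant at its lowest located minimum; a free energy here means 298.15 K and an ideal gas at 1 atm for every molecule.

The tert-butyl member's barrier stands at 24.0 kcal/mol and the isopropoxy member's at 8.8 kcal/mol in electronic energy; between the two lies a gap of 15.2 kcal/mol, the isopropoxy member being the lower.

The tert-butyl member comes to a barrier of 22.5 kcal/mol in free energy, the isopropoxy member to one of 8.1 kcal/mol; the gap is 14.4 kcal/mol, and the lower barrier is the isopropoxy member's.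

From electronic energy to free energy the tert-butyl member's barrier moves by -1.5 kcal/mol and the isopropoxy member's by -0.7 kcal/mol; the isopropoxy member's barrier less the tert-butyl member's makes a gap of -15.2 kcal/mol before the change and of -14.4 kcal/mol after, a move of 0.8 kcal/mol.

Among 114 counted pairs that 91 reactions of the class form, a gap moves by 0.2 kcal/mol in the median where a barrier moves by 1.2 kcal/mol (sizes alone), and by 0.5 kcal/mol or less in eight pairs of ten; where the gap is called in electronic energy, in 72 pairs, the order holds in free energy in 69, turns in none and is too close to call in 3; this pair is one of those counted.

Turning to a further pair of the class, take the gap in electronic energy as the estimate of the gap in free energy, usually to within 0.5 kcal/mol; against a gap's 0.2 kcal/mol, a barrier's own median move is 1.2 kcal/mol: twice as much or more; how true the harmonic treatment is lies outside these numbers.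

With 0.8 kcal/mol, the move of this pair's gap lies beyond the allowance of 0.5 kcal/mol; the pair's order holds: the isopropoxy member has the lower barrier in electronic energy and in free energy.

How often such an estimate holds was counted on some computed cases of the class; for further cases it may hold less often.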